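On the carbon end of the nitrone `CC(=O)/[CH:8]=[N+:3](/C)[O-:6]`, C8 carries one hydrogen and an acetyl group, whose carbonyl carbon is bonded directly to C8. Its double-bond partner N3 carries a methyl group and a formal positive charge, and O6, bonded to N3, carries the formal negative charge. In the alkyne `C[C:4]#[C:2]CO`, a methyl group sits on C4 and a hydroxymethyl group on C2, so the two ends of the triple bond bear different groups. The step as drawn is `CC(=O)/[CH:8]=[N+:3](/C)[O-:6].C[C:4]#[C:2]CO>>CC(=O)[C@H:8]1[N:3](C)[O:6][C:4](C)=[C:2]1CO`. As drawn, from left to right, this step is a 1,3-dipolar cycloaddition of a nitrone to an alkyne.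

Two bonds form between the molecules. C8-C2 joins the carbon end of the nitrone to the alkyne carbon that bears the hydroxymethyl group, and O6-C4 joins the nitrone oxygen to the alkyne carbon that bears the methyl group. In the same step, C8-N3 drops to a single bond and C2-C4 drops to a double bond. The product `CC(=O)[C@@H:8]1[C:2](CO)=[C:4](C)[O:6][N:3]1C` has a new ring of five atoms, running C8, N3, O6, C4, C2, with its one double bond between C2 and C4. C8 now bears the acetyl group and a hydrogen as a stereocentre, and the product as drawn carries no formal charge. The acetyl and hydroxymethyl groups are drawn alike on both sides of the arrow. At the saddle point of the calculation the reacting atoms form a ring of five atoms, and the acetyl carbonyl group is s-trans to the reacting C8-N3 double bond.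

On geometries from B3LYP-D3(BJ)/def2-SVP throughout: electronic energies in the gas phase, with barriers from the separated molecules. At M06-2X/def2-TZVP this step's barrier is 12.6 kcal/mol, at ωB97M-V/def2-TZVP 10.9 kcal/mol: a move by -1.7 kcal/mol. Its class, 194 steps computed alike, has a median of -1.2 kcal/mol for that change, with eight of ten from -1.9 kcal/mol to -0.8 kcal/mol: this step lies inside that span. A next step of this class computed alike: its barrier at M06-2X/def2-TZVP plus the class's median, give or take 0.7 kcal/mol, is what to expect at ωB97M-V/def2-TZVP: it held in eight of ten or more of these steps. This step's own sum, 11.4 kcal/mol, misses its barrier at ωB97M-V/def2-TZVP by 0.5 kcal/mol: within the allowance.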